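In the ketone `[O:5]=[C:2](C1CCCC1)C(F)(F)F`, the carbonyl carbon C2 carries a trifluoromethyl group and a cyclopentyl group, and its oxygen O5 bears no hydrogen. In the alcohol `C[CH2:8][OH:4]`, the carbon C8 carries a methyl group, the hydrogen H8 and the oxygen O4, and O4 carries the hydrogen H4. The step as drawn is `C[CH2:8][OH:4].FC(F)(F)[C:2](C1CCCC1)=[O:5]>>C[CH:8]=[O:4].FC(F)(F)[C@H:2](C1CCCC1)[OH:5]`. Read from these structures, H8 leaves C8 for C2 and H4 leaves O4 for O5: the bonds H8-C8 and O4-H4 break, and the bonds H8-C2 and H4-O5 form. C8-O4 rises to a double bond and C2-O5 drops to a single bond. The products are `CC=O` and `O[C@@H](C1CCCC1)C(F)(F)F`. The step drawn here, read from left to right, is an uncatalysed transfer of two hydrogens from an alcohol to a carbonyl group.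

The saddle point of this step and the minima on both sides were optimised at B3LYP-D3(BJ)/def2-SVP, and each further level is a single point on those geometries. Two questions are open. How high is the saddle point above the separated molecules at each level, and what energy lies between the two sides of the reaction? How far do these numbers differ from level to level? The discussion concerns this one saddle point and these three levels, and it offers no verdict among them.

Unless something else is named, an energy here is an electronic energy at B3LYP-D3(BJ)/def2-SVP in the gas phase and a barrier is counted from the separated molecules. For this step the calculation arrives at a barrier of 14.8 kcal/mol at B3LYP-D3(BJ)/def2-SVP in the gas phase, in electronic energy, above the separated molecules. The reaction as drawn comes with a reaction energy of -5.4 kcal/mol at B3LYP-D3(BJ)/def2-SVP in the gas phase, in electronic energy, between the separate, relaxed molecules of the two sides.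

The next level changes both the density functional and the basis set. Its single point gives a barrier of 18.5 kcal/mol at PBE0-D3(BJ)/def2-TZVP//B3LYP-D3(BJ)/def2-SVP in the gas phase, in electronic energy, above the separated molecules. For the reaction as a whole it gives a reaction energy of -4.1 kcal/mol at PBE0-D3(BJ)/def2-TZVP//B3LYP-D3(BJ)/def2-SVP in the gas phase, in electronic energy, between the separate, relaxed molecules of the two sides. In electronic energy in the gas phase, the change from B3LYP-D3(BJ)/def2-SVP to PBE0-D3(BJ)/def2-TZVP//B3LYP-D3(BJ)/def2-SVP raises the barrier, counted from the separated molecules, by 3.7 kcal/mol.

The remaining level keeps that basis set and replaces the density functional. Here the calculation arrives at a barrier of 24.5 kcal/mol at ωB97M-V/def2-TZVP//B3LYP-D3(BJ)/def2-SVP in the gas phase, in electronic energy, above the separated molecules. The reaction as a whole comes with a reaction energy of -5.3 kcal/mol at ωB97M-V/def2-TZVP//B3LYP-D3(BJ)/def2-SVP in the gas phase, in electronic energy, between the separate, relaxed molecules of the two sides. In electronic energy in the gas phase, the change from B3LYP-D3(BJ)/def2-SVP to ωB97M-V/def2-TZVP//B3LYP-D3(BJ)/def2-SVP raises the barrier, counted from the separated molecules, by 9.7 kcal/mol.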